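`[CH2:2]=[O+:9][O-:7].CC(C)[C:6](C)=[CH2:5]`

Which bonds have to be made, and which broken, at C2, C5, C6 and O7 in `[CH2:2]=[O+:9][O-:7].CC(C)[C:6](C)=[CH2:5]>>CC(C)[C@@:6]1(C)[CH2:2][O:9][O:7][CH2:5]1`?

As drawn, from left to right, this step is a 1,3-dipolar cycloaddition of a carbonyl oxide to an alkene.

What stands on each side? On the left stands the carbonyl oxide `[CH2:2]=[O+:9][O-:7]`, a three-atom chain of C2, O9 and O7, with a positive formal charge on O9 and a negative one on O7. Beside it stands the alkene `[CH2:5]=[C:6](C)C(C)C`, whose double bond joins C5 and C6. On the right stands one neutral molecule, `CC(C)C1(C)COOC1`, with a five-membered ring of three carbons and two oxygens.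

Which bonds are new? Two bonds form: C2-C6, from the carbon of the carbonyl oxide to the substituted alkene carbon, and O7-C5, from the terminal oxygen to the alkene's methylene end.

What becomes of the double bonds? C2-O9 drops to a single bond, and C6-C5 drops to a single bond. No pair of atoms comes apart.

What sits at the reacting carbons? C2 and C5 each carry two hydrogens. C6 bears a methyl group and an isopropyl group.

Throughout this class two molecules become one; a reaction energy here is the product side's energy less the reactant side's, taken between the separate, relaxed molecules of the two sides; the level is B3LYP-D3(BJ)/def2-SVP in the gas phase, for geometries and harmonic frequencies too; 298.15 K, every species an ideal gas at 1 atm. This step's reaction energy: -65.0 kcal/mol in electronic energy, -45.8 kcal/mol in free energy; the correction is +19.2 kcal/mol. +15.2 kcal/mol is the entropy term by itself: two freely moving molecules have become one, which trades translation and rotation for vibration; the remaining +4.0 kcal/mol of the correction comes from zero-point energy and thermal enthalpy. For the 22,021 computed steps of whatever class in which two molecules become one, the largest with 28 non-hydrogen atoms, the corrections have their median at +18.1 kcal/mol; +16.1 kcal/mol to +19.7 kcal/mol holds four in five; where no class is known, add 18.1 kcal/mol to the electronic reaction energy and keep a margin of 2.0 kcal/mol. That count is mostly of cycloadditions, though, and a whole class of any kind can lie outside its margin, often at about 15 kcal/mol. For the 241 steps counted in this class alone the correction has a median of +17.9 kcal/mol and spans +17.2 kcal/mol to +18.6 kcal/mol in four cases of five; the step told here stands over that range. For a further step of the class: add 17.9 kcal/mol to its electronic reaction energy to obtain the one in free energy; margin 0.7 kcal/mol (how far that range reaches from its median); what the margin covers is the correction's spread, not the error of a reaction energy. For this step the coarser estimate is -46.9 kcal/mol, the computed value -45.8 kcal/mol: 1.1 kcal/mol away, inside the coarser rule's margin of 2.0 kcal/mol. The class's rule on this step: -65.0 kcal/mol plus 17.9 kcal/mol gives -47.1 kcal/mol, 1.3 kcal/mol from the computed -45.8 kcal/mol, outside the class's margin of 0.7 kcal/mol; the nearer estimate is the coarser one.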